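`Cl[C:8]1=[C:6](C2CCC2)[CH2:9][C:5](=[O:2])[CH2:7]1`

Start with what you can read off the drawing. The carbonyl carbon C5 carries the oxygen O2 and has a methylene group on each side, C7 and C9. Beside those methylene groups stand the two carbons of the ring double bond: C8 bears a chlorine, and C6 bears a cyclobutyl group. Here is the whole reaction as drawn: `Cl[C:8]1=[C:6](C2CCC2)[CH2:9][C:5](=[O:2])[CH2:7]1>>[O+:2]#[C-:5].Cl[C:8](=[CH2:7])[C:6](C1CCC1)=[CH2:9]`. The step drawn here, read from left to right, is a cheletropic loss of carbon monoxide from a cyclic ketone to a diene.

What is the molecule on the left? It is a ketone in a five-membered ring of C5, C7, C8, C6 and C9, with a four-membered carbon ring attached to C6 as its substituent. And the hydrogens? C7 and C9 each carry two on both sides of the arrow, while C8 and C6 carry none.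

Which bonds go? C7-C5 breaks and C9-C5 breaks, and these are the two bonds that tie C5 into the ring. Does any new pair of atoms become bonded? No: every other change is a change of order between atoms already joined. C7-C8 rises to a double bond, C6-C9 rises to a double bond, and C8-C6 drops to a single bond.

What do you have on the right, then? You have two molecules. One is carbon monoxide, `[C-:5]#[O+:2]`, where C5-O2 is drawn as a triple bond, with a formal minus charge on C5 and a formal plus charge on O2. The other is the open-chain diene `[CH2:7]=[C:8](Cl)[C:6](=[CH2:9])C1CCC1`, with methylene ends at C7 and C9.

Geometries from B3LYP-D3(BJ)/def2-SVP; on them electronic energies in the gas phase, barriers from the reactant at its lowest located minimum. At B3LYP/def2-SVP this step's barrier is 57.1 kcal/mol, at B3LYP-D3(BJ)/def2-SVP 55.5 kcal/mol: a move by -1.6 kcal/mol. Over 378 steps of the class, computed alike, that change has a median of -1.1 kcal/mol; its middle eight tenths run from -1.8 kcal/mol to -0.6 kcal/mol: this step lies inside that span. What to allow for on a next step of this class computed alike: 0.7 kcal/mol around the barrier at B3LYP/def2-SVP with the class's median added, as in eight of ten or more of these steps. For this step too the sum came within the allowance: 56.0 kcal/mol, 0.5 kcal/mol from its barrier at B3LYP-D3(BJ)/def2-SVP.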